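The bonds that have to change stand in `COC(=O)C[N+:1]([BH3-:3])=[CH2:2]>>COC(=O)C[N:1]([BH2:3])[CH3:2]`: H3-C2 forms and B3-H3 breaks. C2-N1 drops to a single bond. Let us read the two ends of the board slowly. On the left, B3 carries three hydrogens, H3 among them, with a formal negative charge, and N1 carries a formal positive charge; N1 is joined to B3, to C2 by a double bond, and to the methylene that leads to the ester group. On the right, both formal charges are gone, B3 holds two hydrogens, and C2 is a methyl carbon bearing the former H3. As drawn, from left to right, this step is a hydride shift from boron to carbon in the Lewis adduct of a borane and an imine. The step starts from the Lewis adduct of the borane and the imine, and the B-N bond stays; the saddle point and the path are computed here for that adduct alone, in the gas phase.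

We have one set of structures to work with. The saddle point and the minima on both sides are optimised at B3LYP-D3(BJ)/def2-SVP, and each other level we use here is a single point on those geometries. How high does the saddle point stand above the reactant? How far does that height differ at ωB97M-V/def2-TZVP, and how far at ωB97X-D/def2-SVP? And what becomes of the energy between the two ends of the path? Let us fix the terms: here the level is B3LYP-D3(BJ)/def2-SVP in the gas phase, energies are told in electronic energy and a barrier is measured from the reactant at its lowest located minimum, save where something else is named.

We begin with the shifts. With B3LYP-D3(BJ)/def2-SVP as the reference, ωB97M-V/def2-TZVP//B3LYP-D3(BJ)/def2-SVP gives a barrier, counted from the reactant at its lowest located minimum, that is 1.8 kcal/mol lower, in electronic energy in the gas phase. Then the other single-point level: with B3LYP-D3(BJ)/def2-SVP as the reference, ωB97X-D/def2-SVP//B3LYP-D3(BJ)/def2-SVP moves the barrier, counted from the reactant at its lowest located minimum, by no more than 0.7 kcal/mol, in electronic energy in the gas phase: the two values count as about the same.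

Now the barriers themselves. Our reference has a barrier that comes to 27.9 kcal/mol in electronic energy above the reactant at its lowest located minimum at B3LYP-D3(BJ)/def2-SVP in the gas phase. Next stands a barrier that comes to 26.1 kcal/mol in electronic energy above the reactant at its lowest located minimum at ωB97M-V/def2-TZVP//B3LYP-D3(BJ)/def2-SVP in the gas phase. The third entry on our board is a barrier that comes to 27.2 kcal/mol in electronic energy above the reactant at its lowest located minimum at ωB97X-D/def2-SVP//B3LYP-D3(BJ)/def2-SVP in the gas phase.

What of the other end of the path, where the former H3 sits on C2? The calculation gives a reaction energy that comes to -31.8 kcal/mol in electronic energy between the reactant and the product, each at its lowest located minimum at B3LYP-D3(BJ)/def2-SVP in the gas phase. Next comes a reaction energy that comes to -32.1 kcal/mol in electronic energy between the reactant and the product, each at its lowest located minimum at ωB97M-V/def2-TZVP//B3LYP-D3(BJ)/def2-SVP in the gas phase. We close the board with a reaction energy that comes to -34.3 kcal/mol in electronic energy between the reactant and the product, each at its lowest located minimum at ωB97X-D/def2-SVP//B3LYP-D3(BJ)/def2-SVP in the gas phase.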